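`[H]/N=[C:9](\[O:3]C)[CH2:7][O:8]C`

The ring in which the bonds change holds four atoms, C9, O3, C7 and O8, and the reaction that runs through it is `[H]/N=[C:9](\[O:3]C)[CH2:7][O:8]C>>[H]/N=[C:9](/[O:8]C)[CH2:7][O:3]C`. On the left, C9 is the carbon of the carbon-nitrogen double bond. It carries a methoxy group through O3 and is joined to a methylene carbon, C7. C7 in turn carries the second methoxy group through O8. On the right stands the same skeleton with the two oxygens exchanged: O8 is now bonded to C9 and O3 to C7. The nitrogen keeps its hydrogen, each oxygen keeps its methyl group, and C7 stays joined to C9. C9-O3 and C7-O8 break, and C7-O3 and C9-O8 form. Every side of the ring is a bond that changes, and each oxygen leaves one carbon and takes up the other.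

Two conventions run through all that comes. Energies are given in electronic energy at B3LYP-D3(BJ)/def2-SVP in the gas phase, unless something else is named, and a barrier is counted from the minimum at the reactant end of the path. The bond orders are of Wiberg's kind, in the IAO basis.

Each oxygen has to pass from one carbon to the other. Where on that way does the transition state lie? The transition state comes at 50% of the stretch of the path in which the bonds change. Judged by how far the bond changes have come at the transition state, 50% on average (under 40% early, over 60% late), the transition state is central; the per cent of the stretch says where it lies on the way, which is another measure.

What do the four sides of the ring, C7-O3, C9-O8, C7-O8 and C9-O3, look like at that saddle point? 50% into the stretch of the path in which the bonds change, the electronic energy at B3LYP-D3(BJ)/def2-SVP in the gas phase stands at 97.9 kcal/mol above the minimum at the reactant end of the path; C7-O3 is 1.87 Å long (bond order 0.42), C9-O8 is 2.05 Å long (0.24), C7-O8 is 1.82 Å long (0.45), C9-O3 is 2.12 Å long (0.19).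

How high is the barrier? The climb comes out as a 97.9 kcal/mol barrier in electronic energy above the minimum at the reactant end of the path at B3LYP-D3(BJ)/def2-SVP in the gas phase. Beside it stands a 99.3 kcal/mol barrier in electronic energy above the minimum at the reactant end of the path at ωB97M-V/def2-TZVP//B3LYP-D3(BJ)/def2-SVP in the gas phase.

Four bonds are changing at once in this ring, each with its own progress. Which of them has come furthest at the saddle point? At the transition state, C9-O3 is further along than C7-O3, and C9-O3 is further along than C9-O8 at the transition state. For the other bond that breaks, C9-O3 is further along than C7-O8 at the transition state. As for C9-O8, at the transition state, C7-O3 is further along than C9-O8, and at the transition state, C7-O8 is further along than C9-O8.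

Do the bonds change together or one after the other? Along the path C7-O8 lags behind C9-O3, and along the path C7-O3 lags behind C9-O3. In the same way, along the path C9-O8 lags behind C7-O8, and along the path C9-O3 changes before C9-O8. For the two bonds that break, C9-O3 is half changed at 29% of the stretch of the path in which the bonds change, and C7-O8 is half changed at 48% of that stretch. For the two bonds that form, C7-O3 is half changed at 54% of that stretch, and C9-O8 is half changed at 70% of that stretch. The path has a single stage.

The pairs to watch from here are O3 with C7 and O8 with C9. 98% into the stretch of the path in which the bonds change, the electronic energy at B3LYP-D3(BJ)/def2-SVP in the gas phase stands at 18.9 kcal/mol above the minimum at the reactant end of the path; C7-O3 is 1.39 Å long (bond order 0.96), C9-O8 is 1.52 Å long (0.89), C7-O8 is 2.22 Å long (0.04), C9-O3 is 2.41 Å long (0.03). The point at 98% of that stretch is not the path's end: its energy stands 27.6 kcal/mol above the minimum at the product end of the path. The calculation gives a reaction energy in electronic energy between the minima at the two ends of the path at B3LYP-D3(BJ)/def2-SVP in the gas phase that comes to -8.7 kcal/mol.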